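Two molecules are drawn. One is `COC(=O)[C:9](C)=[N+:4]=[N-:3]`, in which C9 carries a methyl group and the ester group, and the diazo unit runs from C9 through N4 to the terminal N3. The other is `C1COC([C:5]#[N:8])O1`, in which C5 is triple-bonded to N8 and carries a 1,3-dioxolan-2-yl group. The second member of this pair replaces that partner with `FC(F)(F)[C:5]#[N:8]`: a trifluoromethyl group stands on C5, and the diazo partner stays as it was.

The step as drawn for the first member is `COC(=O)[C:9](C)=[N+:4]=[N-:3].C1COC([C:5]#[N:8])O1>>COC(=O)[C@@:9]1(C)[N:4]=[N:3][N:8]=[C:5]1C1OCCO1`. C9-C5 forms, N3-N8 forms, and C9-N4 drops to a single bond. The varied group therefore sits directly on C5, an atom that takes one of the two new bonds. N8, the other atom of the cyano group, takes the second.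

This raises several open questions. How high is the barrier in each member? Does the change on C5 reach only the bond at C5, or also the bond at N8? Where does each step end?

Unless something else is named, barriers are counted from the separated molecules and given in electronic energy, in the gas phase, at ωB97M-V/def2-TZVP//B3LYP-D3(BJ)/def2-SVP. For this pair, going from the 1,3-dioxolan-2-yl member to the trifluoromethyl member lowers the barrier in electronic energy above the separated molecules at ωB97M-V/def2-TZVP//B3LYP-D3(BJ)/def2-SVP in the gas phase by 3.5 kcal/mol, from 19.4 kcal/mol to 15.9 kcal/mol.

Next come the two transition states. By bond order is meant the Wiberg bond order in the IAO basis, at B3LYP-D3(BJ)/def2-SVP. The bond at the site of the change is C9-C5, and the one at the far end of the cyano group is N3-N8. Which of the two has come further in each member? C9-C5 is further along than N3-N8 at the transition state of the 1,3-dioxolan-2-yl member, and at the transition state of the trifluoromethyl member, N3-N8 is less advanced than C9-C5. As for the place on the path, the transition state is early in both members. Setting the progress of the bonds side by side, the two members are about the same in the mean share of their change in bond order that the two forming bonds have made, the share of its change in bond order that C9-C5 has made, the share of its change in bond order that N3-N8 has made and the synchronicity, all at the transition state.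

That leaves the end of the step. In both drawn products, C9 is a ring carbon that keeps its methyl and ester groups, N4 and N3 are double-bonded, and C5 carries the varied group and a double bond to N8. For these products, the reaction energy in electronic energy between the separate, relaxed molecules of the two sides at ωB97M-V/def2-TZVP//B3LYP-D3(BJ)/def2-SVP in the gas phase for the trifluoromethyl member, -15.0 kcal/mol, is lower than that for the 1,3-dioxolan-2-yl member, -13.1 kcal/mol.

One further look goes to the method that produced the geometries, where the barrier in electronic energy above the separated molecules at B3LYP-D3(BJ)/def2-SVP in the gas phase for the trifluoromethyl member, 11.8 kcal/mol, is lower than that for the 1,3-dioxolan-2-yl member, 15.1 kcal/mol.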